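`COc1ccccc1-[n:2]1[n:5][cH:9][n:7][n:6]1`

How high is the barrier when this tetrazole gives off dinitrogen, and is that one number or several?

Let us start with the structures as drawn. The five-membered ring holds four nitrogens and one carbon. N2 carries the aryl ring, and that ring has a methoxy group on the carbon next to the one bonded to N2. C9 carries a hydrogen. N6 and N7 sit side by side in the ring, between N2 and C9. The reaction as drawn is `COc1ccccc1-[n:2]1[n:5][cH:9][n:7][n:6]1>>COc1ccccc1[N-:2][N+:5]#[CH:9].[N:7]#[N:6]`. As drawn, from left to right, this step is a loss of dinitrogen from a 2-substituted tetrazole to a nitrile imine. Two bonds must break, C9-N7 and N2-N6, and N6 and N7 leave as dinitrogen. The chain of N2, N5 and C9 stays on the aryl ring.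

What could one say from the drawing alone? The forecaster reasoned that the delocalisation of the ring would have to be given up. The forecaster argued that the open product would be a high-energy dipole. The hydrogen on C9 should offer it no help. Only the aryl group on N2 and its methoxy group should soften that cost. The new triple bond of dinitrogen should pay back part of the loss, so the forecaster concluded that the step would be uphill. The forecaster expected the delocalisation to go before the new bonds pay back, and it reasoned that this timing would set the height of the barrier.

Now for the height itself. Here the level is ωB97M-V/def2-TZVP//B3LYP-D3(BJ)/def2-SVP in the gas phase, energies are told in electronic energy and a barrier is measured from the reactant at its lowest located minimum, save where something else is named. For this step the calculation finds a barrier that comes to 47.4 kcal/mol in electronic energy above the reactant at its lowest located minimum at ωB97M-V/def2-TZVP//B3LYP-D3(BJ)/def2-SVP in the gas phase. The blind forecast of 42.0 kcal/mol for the barrier in electronic energy above the reactant at its lowest located minimum at ωB97M-V/def2-TZVP//B3LYP-D3(BJ)/def2-SVP in the gas phase was 5.4 kcal/mol too low.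

Your second question comes next, since one saddle point can be quoted as several correct numbers. We go through them one kind of energy at a time. Zero-point energy comes first, with a barrier that comes to 43.3 kcal/mol in electronic energy with zero-point energy above the reactant at its lowest located minimum at ωB97M-V/def2-TZVP//B3LYP-D3(BJ)/def2-SVP in the gas phase. Enthalpy brings a barrier that comes to 44.0 kcal/mol in enthalpy above the reactant at its lowest located minimum at ωB97M-V/def2-TZVP//B3LYP-D3(BJ)/def2-SVP in the gas phase. Free energy brings a barrier that comes to 42.4 kcal/mol in free energy (harmonic, 1 atm) above the reactant at its lowest located minimum at ωB97M-V/def2-TZVP//B3LYP-D3(BJ)/def2-SVP in the gas phase. Treating the low modes after Grimme brings a barrier that comes to 42.7 kcal/mol in free energy (low modes after Grimme, 1 atm) above the reactant at its lowest located minimum at ωB97M-V/def2-TZVP//B3LYP-D3(BJ)/def2-SVP in the gas phase.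

The standard state is the reference pressure or concentration at which each species is taken to stand when its free energy is counted. The molar standard state gives a barrier that comes to 42.4 kcal/mol in free energy (harmonic, 1 M) above the reactant at its lowest located minimum at ωB97M-V/def2-TZVP//B3LYP-D3(BJ)/def2-SVP in the gas phase. With the low modes after Grimme, that standard state gives a barrier that comes to 42.7 kcal/mol in free energy (low modes after Grimme, 1 M) above the reactant at its lowest located minimum at ωB97M-V/def2-TZVP//B3LYP-D3(BJ)/def2-SVP in the gas phase.

Where does the count start? One molecule reacts here, and the minimum at the reactant end of the path is a starting point of its own. The path shows a barrier that comes to 47.4 kcal/mol in electronic energy above the minimum at the reactant end of the path at ωB97M-V/def2-TZVP//B3LYP-D3(BJ)/def2-SVP in the gas phase.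

Last comes where the step leads. The path ends with a 20.5 kcal/mol reaction energy in electronic energy between the minima at the two ends of the path at ωB97M-V/def2-TZVP//B3LYP-D3(BJ)/def2-SVP in the gas phase. The step also shows a 17.4 kcal/mol reaction energy in electronic energy between the minima at the two ends of the path at B3LYP-D3(BJ)/def2-SVP in the gas phase. The products show a 22.2 kcal/mol reaction energy in electronic energy between the separate, relaxed molecules of the two sides at ωB97M-V/def2-TZVP//B3LYP-D3(BJ)/def2-SVP in the gas phase. The blind forecast of 24.0 kcal/mol for the reaction energy in electronic energy between the separate, relaxed molecules of the two sides at ωB97M-V/def2-TZVP//B3LYP-D3(BJ)/def2-SVP in the gas phase was 1.8 kcal/mol too high, which counts as a hit.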